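Which way round does this sulfur compound add to the alkyne, and how high is the barrier each way?

Let us begin with what the drawing shows. The first molecule is `C/[C:1](c1ccc(C#N)cc1)=[S+:9]\[O-:4]`. Its C1 carries a methyl group and a para-cyanophenyl ring, and it is doubly bonded to S9, which bears O4. S9 is drawn with a positive charge and O4 with a negative one, so C1, S9 and O4 make one three-atom unit with C1 and O4 at its ends. The second molecule is `FC(F)(F)[C:2]#[CH:7]`. It is a terminal alkyne: C2 carries the trifluoromethyl group and C7 carries only a hydrogen.

Each end of the three-atom unit has to find one alkyne carbon, and that can happen in two ways. On the substituted carbon at oxygen path, drawn as `C/[C:1](c1ccc(C#N)cc1)=[S+:9]\[O-:4].FC(F)(F)[C:2]#[CH:7]>>C[C@:1]1(c2ccc(C#N)cc2)[S:9][O:4][C:2](C(F)(F)F)=[CH:7]1`, the bonds C1-C7 and O4-C2 form. That gives `C[C@@:1]1(c2ccc(C#N)cc2)[CH:7]=[C:2](C(F)(F)F)[O:4][S:9]1`, with the carbon bearing the trifluoromethyl group bonded to oxygen. On the substituted carbon at carbon path the pairing is crossed: C1-C2 and O4-C7 form, giving `C[C@:1]1(c2ccc(C#N)cc2)[S:9][O:4][CH:7]=[C:2]1C(F)(F)F`. Both products hold a ring of five atoms, namely C1, S9, O4 and the two alkyne carbons.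

What would the structures alone suggest? The forecaster reasoned, probably mistakenly, that the methyl and aryl groups would enrich C1 and make it the nucleophilic end of the unit, a role that usually falls to the oxygen. It argued that the cyano group would damp this supposed enrichment without inverting the assumed polarity. It reasoned that the trifluoromethyl group would leave C7 as the accepting end of the alkyne. The forecaster expected that C1 would pair with C7 and that O4 would close onto C2. It also reasoned that C1 with its two groups would meet the bare C7 with less trouble than C2 and its trifluoromethyl group. The forecaster expected that the substituted carbon at oxygen path would have the lower barrier, and it expected a clear gap between the two.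

Now for the energies: unless something else is named, an energy here is an electronic energy at ωB97M-V/def2-TZVP on geometries from B3LYP-D3(BJ)/def2-SVP in the gas phase, and a barrier is counted from the separated molecules. On the order of the two barriers, the blind forecast that the substituted carbon at oxygen path would have the lower barrier does not hold: the barrier in electronic energy above the separated molecules at ωB97M-V/def2-TZVP//B3LYP-D3(BJ)/def2-SVP in the gas phase on the substituted carbon at oxygen path, 20.0 kcal/mol, is higher than that on the substituted carbon at carbon path, 17.6 kcal/mol. The blind forecast of 3.5 kcal/mol for the gap by which the substituted carbon at oxygen path would lie below the other, both barriers taken in electronic energy above the separated molecules at ωB97M-V/def2-TZVP//B3LYP-D3(BJ)/def2-SVP in the gas phase, came out 5.9 kcal/mol too large. The substituted carbon at carbon path is favoured over the substituted carbon at oxygen path, of the paths computed: the barrier in electronic energy above the separated molecules at ωB97M-V/def2-TZVP//B3LYP-D3(BJ)/def2-SVP in the gas phase of the substituted carbon at carbon path lies 2.4 kcal/mol below that of the substituted carbon at oxygen path.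

Now the transition states. Bond orders are Wiberg bond orders in the IAO basis and charges are IAO charges, at B3LYP-D3(BJ)/def2-SVP. The transition state is early in both paths. Take the substituted carbon at oxygen path: C1-C7 has covered 32% of the way to its product bond order at the transition state of the substituted carbon at oxygen path, and O4-C2 has covered 28% of the way to its product bond order. On the substituted carbon at carbon path, C1-C2 has covered 26% of the way to its product bond order at the transition state of the substituted carbon at carbon path, and O4-C7 has covered 32% of the way to its product bond order.

Charge comes next. The two paths are about the same in the charge on C1 and the charge on O4, all at the transition state. What remains are the alkyne carbons. One path carries -0.21 e on C7 at the transition state of the substituted carbon at oxygen path and -0.02 e on C2. The other path carries -0.18 e on C2 at the transition state of the substituted carbon at carbon path and -0.06 e on C7.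

As for the products, the reaction energy in electronic energy between the separate, relaxed molecules of the two sides at ωB97M-V/def2-TZVP//B3LYP-D3(BJ)/def2-SVP in the gas phase on the substituted carbon at oxygen path, -51.9 kcal/mol, is higher than that on the substituted carbon at carbon path, -54.8 kcal/mol. For comparison, the barrier in electronic energy above the separated molecules at B3LYP-D3(BJ)/def2-SVP in the gas phase on the substituted carbon at oxygen path, 11.1 kcal/mol, is higher than that on the substituted carbon at carbon path, 7.1 kcal/mol.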